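`Cl[C:7](=[CH2:6])[CH:3]=[O:1].C1C[CH:9]=[CH:8]O1>>Cl[C:7]1=[CH:3][O:1][C@@H:8]2OCC[C@@H:9]2[CH2:6]1`

`F[C:7](=[CH2:6])[CH:3]=[O:1].C1C[CH:9]=[CH:8]O1>>F[C:7]1=[CH:3][O:1][C@@H:8]2OCC[C@@H:9]2[CH2:6]1`

The two reactions drawn here belong to one class: read from left to right, each is a hetero-Diels-Alder reaction of a heterodiene with an alkene.

One atom separates the two drawings: C7 carries chlorine in the chloro member and fluorine in the fluoro member. Everything else is the same on both sides of the arrow. The heterodiene is an acrolein with that halogen on C7, its four-atom chain running C6, C7, C3, O1, with a methylene end at C6 and the aldehyde oxygen at O1. The alkene partner is a dihydrofuran, a five-membered ring with one oxygen; its double bond is C9-C8, and C8 is the carbon bonded to the ring oxygen. In both members, C6-C9 forms and O1-C8 forms, closing a new six-membered ring. No bond breaks outright. C3-O1 drops to a single bond, C9-C8 drops to a single bond, C6-C7 drops to a single bond, and C7-C3 rises to a double bond. The halogen stands on C7, an inner diene carbon that takes part in neither new bond, directly next to C6, one end of C6-C9. Each product is a bicycle: a six-membered ring holding O1, with the C7-C3 double bond and the halogen still on C7, fused to the five-membered ring along C9-C8.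

All barriers here are electronic energies in the gas phase; the zero of both barriers is the separated molecules; no lower barrier is named where the two lie within 1.0 kcal/mol; both levels are asked on one set of geometries, optimised at B3LYP-D3(BJ)/def2-SVP. The chloro member comes to a barrier of 6.5 kcal/mol at B3LYP-D3(BJ)/def2-SVP, the fluoro member to one of 11.0 kcal/mol; the gap is 4.5 kcal/mol, and the lower barrier is the chloro member's. At ωB97M-V/def2-TZVP the calculation gives 14.6 kcal/mol for the chloro member and 19.2 kcal/mol for the fluoro member; between the two lies a gap of 4.6 kcal/mol, the chloro member being the lower. The change from B3LYP-D3(BJ)/def2-SVP to ωB97M-V/def2-TZVP moves the chloro member's barrier by +8.1 kcal/mol and the fluoro member's by +8.2 kcal/mol; the gap between the two, counted as the fluoro member's barrier less the chloro member's, changes from +4.5 kcal/mol to +4.6 kcal/mol, by 0.1 kcal/mol. For the 110 pairs counted in this class, which 138 reactions make up, a barrier's move has a median size of 7.1 kcal/mol, a gap's move one of 0.3 kcal/mol, and eight of ten gaps move by no more than 0.5 kcal/mol; where the gap is called at B3LYP-D3(BJ)/def2-SVP, in 65 pairs, the order holds at ωB97M-V/def2-TZVP in 60, turns in none and is too close to call in 5; this pair is one of those counted. Where a further pair of the class comes in, carry the gap over from B3LYP-D3(BJ)/def2-SVP to ωB97M-V/def2-TZVP unchanged and allow 0.5 kcal/mol, which covers eight cases of ten; against a gap's 0.3 kcal/mol, a barrier's own median move is 7.1 kcal/mol: twice as much or more; the 0.5 kcal/mol comes from the spread of the gaps' moves and holds nothing of the error of either level. With 0.1 kcal/mol, the move of this pair's gap lies within the 0.5 kcal/mol that eight of ten keep; the chloro member has the lower barrier at B3LYP-D3(BJ)/def2-SVP and at ωB97M-V/def2-TZVP alike: the order holds.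

How often such an estimate holds was counted on some computed cases of the class; for further cases it may hold less often.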